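`C[C:5](/[N:1]=[CH:8]\[CH3:4])=[CH2:9]`

C4-C9 has to be made and C4-C8 has to be broken in this reaction: `C[C:5](/[N:1]=[CH:8]\[CH3:4])=[CH2:9]>>C[C:5](=[N+:1]=[CH-:8])[CH2:9][CH3:4]`. What changes in this step is this: a carbon-carbon bond forms, a carbon-carbon bond breaks, a carbon-nitrogen single bond becomes a double bond and a carbon-carbon double bond becomes a single bond; the class of this step holds steps that start from one molecule, taken from a public data set and computed anew, that share one pattern of such changes with it. The sorting looks at the changing bonds and at which of them share an atom, at nothing beyond in the molecule; the members hold up to 9 non-hydrogen atoms.

What is the reactant? It is an open chain with no ring and no formal charge. C9 is a methylene end, double-bonded to C5. C5 carries a methyl group and a single bond to N1. N1 is double-bonded to C8, and C8 carries one hydrogen and the methyl carbon C4. As drawn, C5 and C4 stand on the same side of the double bond between N1 and C8. Where do the two reacting carbons sit? Walk the chain and you meet C4 at one end and C9 at the other, with C8, N1 and C5 between them. What else has to change? C5-C9 drops to a single bond, and C5-N1 rises to a double bond. And what is new in the product? C4 is now bonded to C9, and the two form an ethyl group on C5. N1 bears a formal positive charge between its two double bonds, and C8, with its one hydrogen, bears a formal negative charge.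

Gas phase, electronic energies, barriers from the minimum at the reactant end of the path; the geometries come from B3LYP-D3(BJ)/def2-SVP. The barrier of this step: 92.7 kcal/mol at M06-2X/def2-TZVP; 92.3 kcal/mol at ωB97M-V/def2-TZVP; the move, -0.4 kcal/mol. The 38 steps of its class computed alike show +0.4 kcal/mol in the median for that change, eight of ten between -1.2 kcal/mol and +1.5 kcal/mol: this step lies inside that span. A small median move, +0.4 kcal/mol: the allowance is what to mind; take the barrier at M06-2X/def2-TZVP of a next step computed alike and add the median of its class; the barrier at ωB97M-V/def2-TZVP should lie within 1.6 kcal/mol of that: eight of ten or more of the counted steps lay inside. This step's own barriers, 92.7 kcal/mol at M06-2X/def2-TZVP and 92.3 kcal/mol at ωB97M-V/def2-TZVP, differ by 0.4 kcal/mol; with the median added the sum reads 93.1 kcal/mol and misses by 0.8 kcal/mol: within the allowance; on this step the median added makes the miss larger, not smaller. This step belongs to the 38 steps counted.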